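I start with the drawing: `[CH3:7][OH:5].C/[N:8]=[CH:4]/CC1OCCO1>>[CH2:7]=[O:5].C[NH:8][CH2:4]CC1OCCO1`. On the left, C7 bears O5 and H7, and O5 bears H5. On the other partner, N8 bears a methyl group and a double bond to C4. C4 bears a hydrogen and a methylene group. That methylene group carries a ring. The ring has five members, two of them oxygens.

Now I read the changes. H7-C4 forms and H5-N8 forms. H7-C7 breaks and O5-H5 breaks. C7-O5 rises to a double bond. C4-N8 drops to a single bond. As drawn, from left to right, this step is an uncatalysed transfer of two hydrogens from an alcohol to an imine.

What would one expect from this drawing alone? The forecaster reasoned that nothing activates either partner strongly. It reasoned that the imine should be only a modest hydride acceptor. The forecaster judged methanol a poor hydride donor. No acid or base would be there to polarise the system, so the shift of H7 from C7 to C4 should be the costly event. The forecaster pictured H5 travelling a short distance along a bridge to N8. It reasoned that O5-H5 would change before H7-C4. The transition state should then be late. The forecaster concluded that the path would run in one stage.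

I follow the path now. What follows is electronic energy at B3LYP-D3(BJ)/def2-SVP in the gas phase wherever nothing else is named, with each barrier counted from the complex of the two partners. The charges are IAO charges and the bond orders are of Wiberg's kind, in the IAO basis.

I watch H5 between O5 and N8. 25% into the stretch of the path in which the bonds change, the electronic energy at B3LYP-D3(BJ)/def2-SVP in the gas phase stands at 24.1 kcal/mol above the complex of the two partners; H7-C4 is 1.71 Å long (bond order 0.13), H5-N8 is 1.40 Å long (0.28), H7-C7 is 1.15 Å long (0.82), O5-H5 is 1.07 Å long (0.60).

Where does the transition state lie? The transition state comes at 43% of the stretch of the path in which the bonds change. The blind forecast that the transition state would be late does not hold: judged by how far the bond changes have come at the transition state, 50% on average (under 40% early, over 60% late), the transition state is central; the per cent of the stretch says where it lies on the way, which is another measure.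

Do the bonds change together or one after the other? The blind forecast that O5-H5 would change before H7-C4 along the path has the numbers leaning in its favour: they put O5-H5 ahead, though not by enough on every measure for a firm call. I compare O5-H5 with H7-C4 at the saddle. O5-H5 is further along than H7-C4 at the transition state. I set H5-N8 beside the same bond. At the transition state, H7-C4 is less advanced than H5-N8.

The height of the saddle comes next. I take a barrier in electronic energy above the complex of the two partners at ωB97M-V/def2-TZVP//B3LYP-D3(BJ)/def2-SVP in the gas phase that comes to 38.0 kcal/mol. Beside it stands a barrier in electronic energy above the complex of the two partners at B3LYP-D3(BJ)/def2-SVP in the gas phase that comes to 32.5 kcal/mol. The blind forecast of 38.0 kcal/mol for the barrier in electronic energy above the complex of the two partners at B3LYP-D3(BJ)/def2-SVP in the gas phase lies 5.5 kcal/mol over the calculated value.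

I turn to H7 between C7 and C4. 50% into the stretch of the path in which the bonds change, the electronic energy at B3LYP-D3(BJ)/def2-SVP in the gas phase stands at 31.4 kcal/mol above the complex of the two partners; H7-C4 is 1.44 Å long (bond order 0.44), H5-N8 is 1.08 Å long (0.70), H7-C7 is 1.36 Å long (0.47), O5-H5 is 1.48 Å long (0.19). The point at 50% of that stretch is not the path's end: its energy stands 24.9 kcal/mol above the minimum at the product end of the path. The calculation finds a 6.5 kcal/mol reaction energy in electronic energy between the minima at the two ends of the path at B3LYP-D3(BJ)/def2-SVP in the gas phase. The blind forecast that the path would run in one stage holds: the path has a single stage.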